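I start with what is drawn around the reacting atoms. Here is the phenyl member: `c1ccc([CH:1]=[N+:4]=[N-:9])cc1.COC(=O)OC[C:5]#[CH:2]>>COC(=O)OC[C:5]1=[CH:2][C@@H:1](c2ccccc2)[N:4]=[N:9]1`. C1 is the diazo carbon, and it bears a hydrogen and the phenyl group. N4 stands next to C1, and N9 is the terminal nitrogen. The alkyne `[CH:2]#[C:5]COC(=O)OC` has C2 as its terminal carbon. C5 carries the methylene with the carbonate. In the second member the diazo partner is `CN(C)C(=O)[CH:1]=[N+:4]=[N-:9]`, and the alkyne stays as it was. I fix the one change now: the dimethylcarbamoyl group replaces the phenyl group on C1. That group sits directly on an atom that takes up a new bond.

Two bonds form: C1-C2 and N9-C5. C1-N4 drops to a single bond. The triple bond C2-C5 ends as a double bond in the ring. The product has a five-membered ring.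

What should the change do? The forecaster reasoned that the barrier would depend mainly on how high the occupied orbital of the dipole lies. It expected the carbonyl of the dimethylcarbamoyl group to draw negative character off C1 and lower that orbital. It reasoned that part of this delocalization would have to be given up as the new bond developed. The forecaster judged the phenyl group a weak donor that would raise that orbital. The forecaster concluded that the phenyl member would have the lower barrier, and that a definite gap would separate the two.

What follows is electronic energy at ωB97M-V/def2-TZVP on geometries from B3LYP-D3(BJ)/def2-SVP in the gas phase, with each barrier counted from the separated molecules, wherever nothing else is named. The blind forecast that the phenyl member would have the lower barrier holds: the barrier in electronic energy above the separated molecules at ωB97M-V/def2-TZVP//B3LYP-D3(BJ)/def2-SVP in the gas phase for the dimethylcarbamoyl member, 17.1 kcal/mol, is higher than that for the phenyl member, 13.4 kcal/mol. For the difference itself, the barrier in electronic energy above the separated molecules at ωB97M-V/def2-TZVP//B3LYP-D3(BJ)/def2-SVP in the gas phase of the dimethylcarbamoyl member lies 3.7 kcal/mol above that of the phenyl member. The blind forecast of 4.0 kcal/mol for the gap by which the phenyl member would lie below the other, both barriers taken in electronic energy above the separated molecules at ωB97M-V/def2-TZVP//B3LYP-D3(BJ)/def2-SVP in the gas phase, came out 0.3 kcal/mol too large, which counts as a hit.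

Now I go to the saddle points. In each one the reacting atoms form a ring of five atoms. The carbonyl group on C1 of the dimethylcarbamoyl member is s-trans there. The bond orders are of Wiberg's kind, in the IAO basis, at B3LYP-D3(BJ)/def2-SVP. I take C1-C2 at the changed atom, then N9-C5. The two members are about the same in the C1-C2 distance, the N9-C5 distance, the share of its change in bond order that C1-C2 has made and the share of its change in bond order that N9-C5 has made, all at the transition state. How far along the path do these structures stand? The transition state is early in both members.

Where does the step end? The reaction energy in electronic energy between the separate, relaxed molecules of the two sides at ωB97M-V/def2-TZVP//B3LYP-D3(BJ)/def2-SVP in the gas phase for the phenyl member, -55.8 kcal/mol, is lower than that for the dimethylcarbamoyl member, -52.9 kcal/mol.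

One last pair of barriers remains. The barrier in electronic energy above the separated molecules at B3LYP-D3(BJ)/def2-SVP in the gas phase for the phenyl member, 10.2 kcal/mol, is lower than that for the dimethylcarbamoyl member, 11.9 kcal/mol.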